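As drawn, the two reactants `C/[CH:6]=[C:2](\N)[CH:9](C)[CH:3]=O` and `C[CH:9]([CH:3]=O)/[C:2](N)=[CH:6]/O` share one skeleton. C2 carries the amino group and is double-bonded to C6. C9 is a saturated carbon bearing a methyl group and the formyl carbon C3. The step written as `C/[CH:6]=[C:2](\N)[CH:9](C)[CH:3]=O>>C[CH:6]1[C:2](N)([CH:3]=O)[CH:9]1C` moves C3 from C9 to C2: C9-C3 breaks, C2-C3 forms, and C9-C6 forms, giving a three-membered ring of C2, C6 and C9. The reacting atoms form a ring of four atoms at the transition state. The one change between the members is the group on C6, methyl or hydroxy. It sits directly on an atom that receives a new bond.

The forecaster pictured C3 bridging C9 and C2 while the electrons of the double bond are spent on the closure at C6. It reasoned that C6 acts as the nucleophilic end of the alkene and that a group pushing electron density into the alkene should help the closure. The forecaster judged the hydroxy group to be a stronger donor than methyl, because its lone pair would conjugate directly with the double bond. It thought that two donor groups on one double bond would leave the hydroxy reactant raised in energy. The forecaster therefore expected the hydroxy member to have the lower barrier, by a moderate margin.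

A word on conventions: unless something else is named, an energy here is an electronic energy at ωB97M-V/def2-TZVP on geometries from B3LYP-D3(BJ)/def2-SVP in the gas phase, and a barrier is counted from the minimum at the reactant end of the path. On the order of the two members, the blind forecast that the hydroxy member would have the lower barrier holds: the barrier in electronic energy above the minimum at the reactant end of the path at ωB97M-V/def2-TZVP//B3LYP-D3(BJ)/def2-SVP in the gas phase for the hydroxy member, 63.7 kcal/mol, is lower than that for the methyl member, 68.4 kcal/mol. As for the size of the difference, the blind forecast of 3.0 kcal/mol for the gap by which the hydroxy member would lie below the other, both barriers taken in electronic energy above the minimum at the reactant end of the path at ωB97M-V/def2-TZVP//B3LYP-D3(BJ)/def2-SVP in the gas phase, came out 1.7 kcal/mol too small, which counts as a hit. In the calculation, the barrier in electronic energy above the minimum at the reactant end of the path at ωB97M-V/def2-TZVP//B3LYP-D3(BJ)/def2-SVP in the gas phase of the hydroxy member lies 4.7 kcal/mol below that of the methyl member.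

The transition states can now be taken bond by bond, and by bond order is meant the Wiberg bond order in the IAO basis, at B3LYP-D3(BJ)/def2-SVP. The varied group stands on C6. The bond to ask about at the outset is C9-C6, where C9-C6 at the transition state of the hydroxy member, 2.19 Å, is shorter than that bond at the transition state of the methyl member, 2.26 Å. For the bond that receives the migrating formyl carbon, C2-C3 at the transition state of the methyl member, 1.67 Å, is shorter than that bond at the transition state of the hydroxy member, 1.71 Å. Within each member the sequence of bonds is also given: at the transition state of the methyl member, C9-C6 is less advanced than C2-C3, and C9-C6 is further along than C9-C3 at the transition state of the methyl member. Likewise, at the transition state of the hydroxy member, C2-C3 is further along than C9-C6, and at the transition state of the hydroxy member, C9-C3 is less advanced than C9-C6. Along the path, the transition state is early in both members. Beyond these points, the two members are about the same in the C9-C3 distance, the mean share of their change in bond order that the three forming and breaking bonds have made and the synchronicity, all at the transition state. Where the step ends is a separate matter: the reaction energy in electronic energy between the minima at the two ends of the path at ωB97M-V/def2-TZVP//B3LYP-D3(BJ)/def2-SVP in the gas phase for the methyl member, 5.9 kcal/mol, is lower than that for the hydroxy member, 12.2 kcal/mol.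

Which length at the transition state goes with the barrier in this pair?

In this pair the lower barrier in electronic energy above the minimum at the reactant end of the path at ωB97M-V/def2-TZVP//B3LYP-D3(BJ)/def2-SVP in the gas phase goes with the shorter C9-C6 distance at the transition state.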